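`C[C:6]([O:3][CH2:4][C:1](Cl)=[CH2:8])=[S:9]`

The bond to be made, S9-C8, and the bond to be broken, O3-C4, are read from `C[C:6]([O:3][CH2:4][C:1](Cl)=[CH2:8])=[S:9]>>C[C:6](=[O:3])[S:9][CH2:8][C:1](Cl)=[CH2:4]`. As drawn, from left to right, this step is a [3,3] rearrangement of an O-allylic thiono compound to the S-allylic thiolo compound, drawn as one step. In the reactant, C6 carries a methyl group, a double bond to the sulfur S9 and a single bond to the oxygen O3. O3 carries a chlorinated three-carbon chain: the methylene C4, then C1, which bears the chlorine, then the terminal methylene C8, double-bonded to C1. In the product, C6 carries the methyl group, the oxygen O3 as its doubly bonded partner and the sulfur S9 as its singly bonded partner. S9 holds the chain through C8, now a methylene, and C4 is now the terminal methylene. C6-O3 rises to a double bond. S9-C6 drops to a single bond. C4-C1 rises to a double bond. C1-C8 drops to a single bond. Both levels are run on one set of geometries, from B3LYP-D3(BJ)/def2-SVP; by reaction energy is meant the difference between the reactant and the product, each at its lowest located minimum; the comparison is of electronic energies in the gas phase. At M06-2X/def2-TZVP this step's reaction energy is -12.1 kcal/mol; at ωB97M-V/def2-TZVP it is -13.7 kcal/mol; that is a shift of -1.6 kcal/mol. Over 344 counted steps of this class, the median shift is -1.4 kcal/mol and eight of ten fall between -1.8 kcal/mol and -1.1 kcal/mol; this step, one of those counted, lies inside that span. Given a further step of the class, its reaction energy at M06-2X/def2-TZVP less 1.4 kcal/mol stands for the one at ωB97M-V/def2-TZVP, with a margin of 0.4 kcal/mol, as far as that span reaches from the median; such a margin covers the move from one level to the other and says nothing of the error left at the second. Worked on this step, -12.1 kcal/mol less 1.4 kcal/mol makes -13.5 kcal/mol; at ωB97M-V/def2-TZVP the calculation gives -13.7 kcal/mol, a gap of 0.2 kcal/mol, inside the margin.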